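`CCC(=O)[C:3]1=[CH:2][C@H:6]([SiH3:7])[CH:5]=[CH:9]1`

A: The ring is a cyclopentadiene, a five-membered ring of carbons. A silyl group, Si7, sits on C6, and C6 also keeps one hydrogen. A propanoyl group sits on C3.

B: What stands next to C6?

A: C2 on one side and C5 on the other, each with one hydrogen. C2 is double-bonded to C3, and C5 is double-bonded to C9. C9 is joined to C3 by a single bond, and that closes the ring. The reaction as drawn is `CCC(=O)[C:3]1=[CH:2][C@H:6]([SiH3:7])[CH:5]=[CH:9]1>>CCC(=O)[C:3]1=[CH:9][C@@H:5]([SiH3:7])[CH:6]=[CH:2]1`.

B: Where is the silicon on the right-hand side?

A: On C5. Si7-C6 breaks and Si7-C5 forms, so the silyl group passes to the neighbouring ring carbon in one step.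

B: And the ring bonds?

A: None of them forms or breaks, and the five carbons stay joined in the same sequence. The double bonds shift instead. C6-C2 rises to a double bond, and so does C9-C3. C5-C9 drops to a single bond, and so does C3-C2.

B: Does the hydrogen on C6 go anywhere, and does the propanoyl group?

A: Neither does. The hydrogen stays on C6, the hydrogen on C5 stays on C5, and the propanoyl group stays on C3, so the whole change at the ring falls on silicon and the four ring bonds just named.

B: Then how do the two sides relate once the labels are taken away?

A: In both, one ring carbon stands between the silyl-bearing carbon and C3. The two structures differ only in the drawn configuration at the silyl-bearing carbon, and as that is the one stereocentre, they are mirror images.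

B: Each number in a solvent rests on single points at the gas-phase geometries, in electronic energy at B3LYP-D3(BJ)/def2-SVP, and is set against the gas phase; the barrier is counted from the minimum at the reactant end of the path; up to 0.5 kcal/mol counts as about the same.

A: The passage of Si7 from C6 to C5 has a barrier of 13.3 kcal/mol in the gas phase.

B: The conductor-like model lowers the barrier by 0.4 kcal/mol in acetonitrile and lowers it by 0.2 kcal/mol in toluene: both count as about the same as in the gas phase.

A: SMD lowers the barrier by 0.3 kcal/mol in acetonitrile and leaves it unchanged to the tenth of a kcal/mol in toluene: both count as about the same as in the gas phase.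

B: Which of the two continuum models is used, the conductor-like one or SMD, moves the barrier by no more than 0.5 kcal/mol for either solvent.

A: By charge is meant the IAO charge.

B: The labelled atoms are the ring carbons C2, C3, C5, C6 and C9 and the silicon Si7, and at them Si7-C6 breaks, Si7-C5 forms, C6-C2 and C9-C3 rise to double bonds, and C5-C9 and C3-C2 drop to single bonds.

A: The labelled atoms bear about as much charge, whatever its sign, at the transition state as at the reactant end of the path.

B: In every 100 steps computed alike whose labelled atoms bear about as much charge, signs aside, at the transition state, acetonitrile in the conductor-like model lowers the barrier in 51, raises it in 16 and leaves it about the same in 33: this step belongs to the 33 with about the same barrier; in SMD acetonitrile leaves this step's barrier about the same.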